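Which bonds, named by their atom labels, have to be made and broken in `[CH2:3]=[O+:5][O-:4].COC[C:9](C)=[CH2:7]>>COC[C@@:9]1(C)[CH2:3][O:5][O:4][CH2:7]1`?

As drawn, from left to right, this step is a 1,3-dipolar cycloaddition of a carbonyl oxide to an alkene.

Two bonds form: C3-C9 and O4-C7. As drawn, no pair of atoms loses its bond outright. C3-O5 drops to a single bond, and C9-C7 drops to a single bond.

What are the molecules on each side? On the left stands the carbonyl oxide `[CH2:3]=[O+:5][O-:4]`, with O5 as its middle atom between C3 and O4. Beside it stands the alkene `[CH2:7]=[C:9](C)COC`, whose double bond joins C9 and C7. On the right stands one molecule, the product `COCC1(C)COOC1`. Its ring has five members, two of them adjacent oxygen atoms.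

What sits at the reacting atoms? On the left, O5 is drawn with a positive formal charge and O4 with a negative one; the product is drawn with neither. C3 and C7 are both methylene ends. C9 bears a methyl group and a methoxymethyl group, and the product is drawn with a stereo mark at C9 only because the labels tell its two identical ring arms apart; C9 is not a stereocentre.

A single level serves throughout, B3LYP-D3(BJ)/def2-SVP in the gas phase, for geometries and harmonic frequencies too; in this class two molecules become one; for both reaction energies the reactant side's energy is taken off the product side's: a difference between the separate, relaxed molecules of the two sides.

In electronic energy the reaction energy is -67.7 kcal/mol, with zero-point energy -62.2 kcal/mol: this step's correction comes to +5.5 kcal/mol.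

Zero-point energy is what vibrations hold even at absolute zero; two molecules end as one, so free motion has turned into further vibrations, and the product side holds more zero-point energy.

Taking every class together, over 22,029 computed steps in which two molecules become one, none larger than 28 non-hydrogen atoms, the middle one of the corrections is +4.5 kcal/mol; four in five stay between +3.4 kcal/mol and +5.6 kcal/mol; without a class to go by, the estimate is the electronic reaction energy plus 4.5 kcal/mol, give or take 1.1 kcal/mol. That margin comes from the classes counted, most of them cycloadditions, and holds less often outside them.

The 241 steps counted for this class have their median correction at +5.1 kcal/mol, and four in five of the corrections lie between +4.5 kcal/mol and +5.5 kcal/mol; this step lies at the upper end of that range.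

The reaction energy with zero-point energy of a further step of this class is estimated by its electronic reaction energy plus 5.1 kcal/mol, the margin being 0.6 kcal/mol (how far that range reaches from its median); neither margin says how accurate a reaction energy is at this level: each measures the spread of the correction.

For this step the count of molecules alone leads to -63.2 kcal/mol, the calculation to -62.2 kcal/mol: a gap of 1.0 kcal/mol, inside the count's margin of 1.1 kcal/mol.

With the class known, -67.7 kcal/mol plus 5.1 kcal/mol comes to -62.6 kcal/mol, which leaves 0.4 kcal/mol to the computed -62.2 kcal/mol, inside the class's margin of 0.6 kcal/mol; of the two the class's rule lands nearer.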